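`FC(F)(F)[C:1]1=[C:7](C(F)(F)F)[C@@:4]2(c3ccncc3)O[C@@H:2]1[CH:6]=[CH:8]2>>FC(F)(F)[C:1]#[C:7]C(F)(F)F.c1cc(-[c:4]2o[cH:2][cH:6][cH:8]2)ccn1`

`FC(F)(F)[C:1]1=[C:7](C(F)(F)F)[C@@H:4]2O[C@H:2]1[CH:6]=[CH:8]2>>FC(F)(F)[C:1]#[C:7]C(F)(F)F.o1[cH:4][cH:8][cH:6][cH:2]1`

Taken from left to right as drawn, the one reaction is a retro-Diels-Alder loss of an alkyne from a 7-oxanorbornadiene to a furan and so is the other.

One swap separates the two structures: the 4-pyridyl member has a 4-pyridyl group on C4, and the hydrogen member has a hydrogen atom there. Left-hand side, for both members: one bicyclic molecule with C4 and C2 as bridgeheads. Three bridges link them: an oxygen atom, the pair C7 and C1 joined by a double bond, and the pair C8 and C6 joined by a double bond. A trifluoromethyl group sits on C1 and another on C7. Right-hand side: two separate molecules. Both members give the alkyne, with C1 and C7 each still carrying its trifluoromethyl group. The other molecule is a furan, a five-membered ring with one oxygen atom, and it is this molecule that differs between the members.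

Gone on the right-hand side: C4-C7 and C2-C1, the two bonds that break. C1-C7 rises to a triple bond. Writing the furan with localised bonds, C4-C8 rises to a double bond, C6-C2 rises to a double bond, and C8-C6 drops to a single bond.

Now the changed group. On the left-hand side it sits directly on C4, a bridgehead and an atom that loses C4-C7. On the right-hand side it sits on C4 again, now a furan carbon bonded to the ring oxygen and to C8. Note for later: in the 4-pyridyl group, the ring nitrogen stands opposite the carbon that carries the link.

Lower means more negative or less positive, and a lower member is named only where the two differ by more than 1.0 kcal/mol; the same structures, those optimised at B3LYP-D3(BJ)/def2-SVP, are used at both levels; neither the kind of energy nor the medium changes: each number is an electronic reaction energy in the gas phase; a reaction energy is, for both members, the difference between the separate, relaxed molecules of the two sides, left-hand side subtracted from right-hand side.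

Taken at B3LYP-D3(BJ)/def2-SVP, the reaction energy is 19.3 kcal/mol in the 4-pyridyl member's case and 23.4 kcal/mol in the hydrogen member's; the 4-pyridyl member's reaction energy is the lower of the two, by 4.1 kcal/mol.

The 4-pyridyl member has a reaction energy of 12.4 kcal/mol at B3LYP-D3(BJ)/def2-TZVP, the hydrogen member one of 17.6 kcal/mol: a difference of 5.2 kcal/mol, and the 4-pyridyl member lies lower.

Run the hydrogen member's reaction forwards and the 4-pyridyl member's backwards, on paper: the energy of that exchange is the hydrogen member's reaction energy less the 4-pyridyl member's.

The shifts from B3LYP-D3(BJ)/def2-SVP to B3LYP-D3(BJ)/def2-TZVP are -6.9 kcal/mol (the 4-pyridyl member) and -5.8 kcal/mol (the hydrogen member); with its sign, the difference is +4.1 kcal/mol before and +5.2 kcal/mol after the change, 1.1 kcal/mol apart.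

For 202 pairs from 157 reactions of the class, the median sizes are 4.6 kcal/mol for the shift of a reaction energy and 0.3 kcal/mol for the change of a difference; in eight pairs out of ten the change stays at 0.9 kcal/mol or less; 108 pairs can be ranked at B3LYP-D3(BJ)/def2-SVP, and at B3LYP-D3(BJ)/def2-TZVP the ranking is unchanged in 97, reversed in none and lost, as too close, in 11; that count includes this pair.

Looking ahead to the next pair of this class, the difference at B3LYP-D3(BJ)/def2-SVP is kept as the estimate at B3LYP-D3(BJ)/def2-TZVP, with 0.9 kcal/mol either way covering eight cases out of ten; the ranking is kept in 97 of 108 ranked pairs; for a single reaction energy the median shift is 4.6 kcal/mol, two times the difference's 0.3 kcal/mol or more; what is measured is the change of level, not the error of either level.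

Held against that rule, this pair's difference changes by 1.1 kcal/mol, outside the rule's 0.9 kcal/mol; at B3LYP-D3(BJ)/def2-SVP as at B3LYP-D3(BJ)/def2-TZVP, the lower reaction energy belongs to the 4-pyridyl member.

How often such an estimate holds was counted on some computed cases of the class; for further cases it may hold less often.

On the same geometries the more reliable ωB97M-V/def2-TZVP gives reaction energies of +23.0 kcal/mol for the 4-pyridyl member and +25.8 kcal/mol for the hydrogen member.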